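The ring in which the bonds change has six atoms, and the reaction as drawn names them: `CO/[CH:6]=[CH:1]/[CH:3]=[CH2:8].C[C:5](c1ccccc1)=[S:2]>>CO[C@@H:6]1[CH:1]=[CH:3][CH2:8][C@:5](C)(c2ccccc2)[S:2]1`. As drawn, from left to right, this step is a hetero-Diels-Alder reaction of a diene with a thiocarbonyl compound. Four of the six, C8, C3, C1 and C6, come from the chain of `[CH2:8]=[CH:3]/[CH:1]=[CH:6]/OC`, which carries its methoxy group on C6; the other two, C5 and S2, come from `C[C:5](=[S:2])c1ccccc1`, whose C5 bears a methyl and a phenyl group. Two bonds form, C8-C5 and C6-S2. Within the ring, C5-S2, C8-C3 and C1-C6 each drop to a single bond, and C3-C1 rises to a double bond. The transition state is endo, with the phenyl group as the reference group.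

The drawing leaves the height of the barrier open, and that phrase itself needs care, for one saddle point can be quoted as several numbers, all correct. How high is it, counted from where, and how far does the number move when the level of theory or the surrounding medium is exchanged?

Unless something else is named, barriers are counted from the separated molecules and given in electronic energy, in the gas phase, at ωB97M-V/def2-TZVP//B3LYP-D3(BJ)/def2-SVP. For this saddle point the calculation arrives at a barrier that comes to 11.7 kcal/mol in electronic energy above the separated molecules at ωB97M-V/def2-TZVP//B3LYP-D3(BJ)/def2-SVP in the gas phase.

From where is that count taken? Two partners offer two starting points: the separated molecules, or the complex that they form. From the second of these, the same saddle point carries a barrier that comes to 15.7 kcal/mol in electronic energy above the complex of the two partners at ωB97M-V/def2-TZVP//B3LYP-D3(BJ)/def2-SVP in the gas phase. The distance between the two zeros can also be stated on its own. Counted from the complex of the two partners the barrier in electronic energy at B3LYP-D3(BJ)/def2-SVP in the gas phase is 5.9 kcal/mol higher than counted from the separated molecules. The depth of the complex is no sharp number here: in a double-zeta basis close partners borrow each other's basis functions, and that lowers both the complex and the transition state by a few kcal/mol against the separated molecules.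

What becomes of the barrier when the geometries stay and the energy is evaluated anew? On the geometries optimised at B3LYP-D3(BJ)/def2-SVP, the saddle point's and those of the minima on both sides, the barrier in electronic energy above the separated molecules in the gas phase comes to 6.0 kcal/mol at B3LYP-D3(BJ)/def2-SVP, 9.4 kcal/mol at B3LYP-D3(BJ)/def2-TZVP, 8.7 kcal/mol at M06-2X/6-31G(d), 10.6 kcal/mol at ωB97X-D/def2-SVP and 11.7 kcal/mol at ωB97M-V/def2-TZVP. Each entry can then be set against the level on which the geometries were optimised. From B3LYP-D3(BJ)/def2-SVP to B3LYP-D3(BJ)/def2-TZVP//B3LYP-D3(BJ)/def2-SVP the barrier, counted from the separated molecules, rises by 3.4 kcal/mol; both barriers are in electronic energy in the gas phase. In the same comparison, from B3LYP-D3(BJ)/def2-SVP to M06-2X/6-31G(d)//B3LYP-D3(BJ)/def2-SVP the barrier, counted from the separated molecules, rises by 2.7 kcal/mol; both barriers are in electronic energy in the gas phase. For the third entry of this kind, from B3LYP-D3(BJ)/def2-SVP to ωB97X-D/def2-SVP//B3LYP-D3(BJ)/def2-SVP the barrier, counted from the separated molecules, rises by 4.6 kcal/mol; both barriers are in electronic energy in the gas phase.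

The surrounding medium comes last, and three continuum treatments are available. At B3LYP-D3(BJ)/def2-SVP, in electronic energy, a conductor-like polarizable continuum model of toluene in place of the gas phase moves the barrier, counted from the separated molecules, by 0.1 kcal/mol: the two values count as about the same. Next, at B3LYP-D3(BJ)/def2-SVP, in electronic energy, a conductor-like polarizable continuum model of acetonitrile in place of the gas phase moves the barrier, counted from the separated molecules, by 0.1 kcal/mol: the two values count as about the same. Finally, at B3LYP-D3(BJ)/def2-SVP, in electronic energy, the SMD (solvation model based on density) continuum model of acetonitrile in place of the gas phase moves the barrier, counted from the separated molecules, by 0.6 kcal/mol: the two values count as about the same.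

Beyond the saddle point the path leads to the closed ring, `CO[C@@H]1C=CC[C@](C)(c2ccccc2)S1`. The path ends with a reaction energy that comes to -22.4 kcal/mol in electronic energy between the minima at the two ends of the path at B3LYP-D3(BJ)/def2-SVP in the gas phase. The calculation also finds a reaction energy that comes to -28.8 kcal/mol in electronic energy between the minima at the two ends of the path at ωB97M-V/def2-TZVP//B3LYP-D3(BJ)/def2-SVP in the gas phase.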